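Which bonds change in the step `C[C@@:8]1(C(F)F)[CH2:5][O:3][C:7]1=O>>C[C:8](C(F)F)=[C:7]=O.[CH2:5]=[O:3]`, and what sits at the atoms that carry the change? C8 carries a methyl group and a difluoromethyl group and is the one stereocentre of the reactant; C5 is a methylene carbon, and C7 is the carbonyl carbon of the lactone. As drawn, from left to right, this step is a [2+2] cycloreversion of a beta-lactone to a ketene and a carbonyl compound. The reactant `C[C@@:8]1(C(F)F)[CH2:5][O:3][C:7]1=O` has a four-membered ring of C8, C5, O3 and C7, with O3 as the ring oxygen of the ester group. C8-C5 breaks, and O3-C7 breaks. C8-C7 rises to a double bond, and C5-O3 rises to a double bond. The ketene `C[C:8](=[C:7]=O)C(F)F` takes C8 and C7, and the stereocentre at C8 is gone in it; formaldehyde `[CH2:5]=[O:3]` takes C5 and O3. The structures are the gas-phase ones throughout, and a solvent model is laid on them in single-point calculations; all barriers rest on electronic energies from B3LYP-D3(BJ)/def2-SVP; a barrier is counted from the reactant at its lowest located minimum. The barrier of this step is 63.0 kcal/mol in a conductor-like polarizable continuum model of acetonitrile, 63.8 kcal/mol in the SMD (solvation model based on density) continuum model of acetonitrile: the change of model shifts the barrier by +0.8 kcal/mol. In the class as counted, 167 steps, the median of the shifts is +0.5 kcal/mol, and +0.3 kcal/mol to +0.8 kcal/mol is the span of eight in ten; this step is one of the counted; it lies at the upper edge of that span. If a further step of this class is in question, the barrier in the conductor-like model of acetonitrile plus 0.5 kcal/mol serves as the estimate of the one in the SMD model of acetonitrile, plus or minus 0.3 kcal/mol (so far does the span reach from its median); the margin tells how well the one model's barrier can stand in for the other's, nothing on either model's accuracy; with 0.3 kcal/mol of margin on 0.5 kcal/mol, eight cases of ten share the sign of the shift, while its size runs from +0.3 kcal/mol to +0.8 kcal/mol. Taking this step as the case, 63.0 kcal/mol plus 0.5 kcal/mol is 63.5 kcal/mol; the barrier computed in the SMD model of acetonitrile is 63.8 kcal/mol; the gap, 0.3 kcal/mol, lies inside the margin; had nothing been added, 0.8 kcal/mol would lie between the two.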